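`C[C:1]1(O)CC(N)[C:8]1=O.[CH4:9]`

C1 carries a hydroxyl group and a methyl group, and C8, its neighbour in the ring, is a ketone carbon with its oxygen doubly bonded: `C[C:1]1(O)CC(N)[C:8]1=O.[CH4:9]>>C[CH:1](O)CC(N)[C:8](=O)[CH3:9]`. A carbon-carbon bond forms, a carbon-hydrogen bond forms, a carbon-carbon bond breaks and a carbon-hydrogen bond breaks: this step and the other members of its class, steps that start from two molecules, taken from a public data set and computed anew, share this pattern of bonds. In the steps of one class the same bonds change and the same ones share an atom; the members have at most 10 non-hydrogen atoms.

Which molecules meet? The ring molecule is a cyclobutanone, and its four ring atoms are C1, a methylene carbon, a carbon bearing the amino group, and C8. The amino group stands on the ring carbon bonded to C8, and the methylene carbon links that carbon to C1. The partner is methane, with C9 as its carbon and H9 as one of its four hydrogens.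

Which bonds change between these atoms? In the ring molecule, C1-C8 breaks, and in methane, C9-H9 breaks. C9-C8 forms, and C1-H9 forms. At the saddle point the reacting atoms C1, C8, C9 and H9 make up a ring of four atoms.

What is new in the product? The product `[CH3:9][C:8](=O)C(N)C[CH:1](C)O` is an open chain. C8, now the carbon of an acetyl group, bears C9 as its methyl group, and C1, now a secondary alcohol carbon, bears the former H9.

B3LYP-D3(BJ)/def2-SVP, gas phase, for energies, geometries and harmonic frequencies alike; in this class two molecules meet at the saddle point, and both barriers count from the separated molecules. The zero-point energy is the vibrational energy left at absolute zero; the saddle point's share less the starting point's is added to the electronic barrier. -0.6 kcal/mol: that is the correction of this step, whose barrier is 70.2 kcal/mol in electronic energy and 69.6 kcal/mol with zero-point energy. 85 of this class's steps give a median correction of -1.5 kcal/mol; their middle four fifths span -2.5 kcal/mol to -0.6 kcal/mol; the step told here lies at the upper end of that range. With 1.5 kcal/mol taken off, the electronic barrier met the barrier with zero-point energy within 1.0 kcal/mol in at least four of five counted steps; the same serves for a further step of the class. Tried on this step: 70.2 kcal/mol with 1.5 kcal/mol taken off comes to 68.7 kcal/mol; the calculation gives 69.6 kcal/mol: 0.9 kcal/mol off, inside the margin.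

How often such an estimate holds was counted on some computed cases of the class; for further cases it may hold less often.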